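The forecaster thought on seeing `[CH:9]#[N+:4][NH-:2].N#CC1=CC(=O)[CH:5]=[CH:1]C1=O>>N#CC1=CC(=O)[C@@H:5]2[CH:9]=[N:4][NH:2][C@@H:1]2C1=O` that the double bond C5-C1 should be strongly electron-poor, lying between two carbonyl groups. The step drawn here, read from left to right, is a 1,3-dipolar cycloaddition of a nitrile imine to an alkene. Partner A is `[CH:9]#[N+:4][NH-:2]`, which bears N2, N4 and C9, and partner B is `N#CC1=CC(=O)[CH:5]=[CH:1]C1=O`, which bears C1 and C5.

I stop and read the drawing for myself. C9 is the carbon end of partner A. N2 is its nitrogen end, and it carries a hydrogen. N4 sits in the middle with the plus charge. C1 and C5 are neighbours in the six-membered ring of partner B, and each carries a hydrogen. The cyano group stands on the other double bond of that ring. Two carbonyl groups complete it. C9-C5 forms. N2-C1 forms. C5-C1 drops to a single bond. The triple bond from C9 to N4 in the drawing becomes a double bond in the product. A five-membered ring closes onto the six-membered one. That much is certain from the structures alone.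

Now back to the forecaster's line of thought. It reasoned that the cyano group should lower the empty orbital of the ring further. It reasoned that partner A should be the nucleophilic side, with the larger share of its filled orbital on C9. It judged that this electronic match should make the barrier easy to cross.

Then the two ends. The forecaster expected C9 to attack C5 ahead of N2 reaching C1. It thought that the polarisation of the dipole should set this imbalance, since the remote cyano group would be the only break in the symmetry around C5-C1. It expected C9-C5 to be the shorter distance at the transition state. It expected N2-C1 to be the longer one.

One more thought remained. The forecaster reasoned that trading two pi bonds for two sigma bonds should release a great deal of energy. It concluded that such a step, with an easy barrier, should reach its transition state early on the path.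

That is the forecast. I turn to the calculation and take one question at a time.

How high is the climb? I need the ground rules for energy before I answer: energies are given in electronic energy at ωB97M-V/def2-TZVP//B3LYP-D3(BJ)/def2-SVP in the gas phase, unless something else is named, and a barrier is counted from the complex of the two partners. Keeping the structures of the saddle point and of the minima on both sides as B3LYP-D3(BJ)/def2-SVP gave them, the barrier in electronic energy above the complex of the two partners in the gas phase is 6.3 kcal/mol at B3LYP-D3(BJ)/def2-SVP, 6.7 kcal/mol at B3LYP-D3(BJ)/def2-TZVP, 4.9 kcal/mol at PBE0-D3(BJ)/def2-TZVP, 7.8 kcal/mol at ωB97X-D/6-311+G(d,p) and 7.6 kcal/mol at ωB97M-V/def2-TZVP. The blind forecast of 9.0 kcal/mol for the barrier in electronic energy above the complex of the two partners at ωB97M-V/def2-TZVP//B3LYP-D3(BJ)/def2-SVP in the gas phase lies 1.4 kcal/mol over the calculated value and counts as a hit.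

I go on to the far end of the path. The whole step comes with a reaction energy of -55.0 kcal/mol in electronic energy between the minima at the two ends of the path at ωB97M-V/def2-TZVP//B3LYP-D3(BJ)/def2-SVP in the gas phase.

What does the climb cost each partner? The electronic distortion energy of partner B at B3LYP-D3(BJ)/def2-SVP in the gas phase, 3.5 kcal/mol, is smaller than that of partner A, 10.9 kcal/mol. Opposite those costs stands an electronic interaction energy of -18.8 kcal/mol between the two distorted partners at the transition state at B3LYP-D3(BJ)/def2-SVP in the gas phase.

Which frontier pair sits closer? The gap from the HOMO of partner B to the LUMO of partner A at B3LYP-D3(BJ)/def2-SVP, 7.5 eV, is larger than the gap from the HOMO of partner A to the LUMO of partner B at B3LYP-D3(BJ)/def2-SVP, 2.2 eV.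

Where does the charge go? Charges are IAO charges and bond orders are Wiberg bond orders in the IAO basis, at B3LYP-D3(BJ)/def2-SVP. Partner A has given up 0.18 e of charge at the transition state, and partner B has taken up 0.18 e of charge at the transition state. I hold one atom against itself, the carbon end of partner A. The path opens with C9 with a charge of -0.18 e at the reactant end of the path, and the saddle brings C9 with a charge of -0.10 e at the transition state.

I take the carbon end of the new ring now. The optimised structure has C9-C5 at 2.28 Å. The forecast of 2.20 Å for C9-C5 is 0.08 Å shorter than the calculated value and counts as a hit. Over in the finished ring I read C9-C5 at 1.53 Å at the product end of the path.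

The nitrogen end comes next. Its distance in the same structure is N2-C1 at 2.38 Å at the transition state. The forecast of 2.50 Å for N2-C1 is 0.12 Å longer than the calculated value and counts as a hit. The finished ring has N2-C1 at 1.47 Å at the product end of the path.

How far have the bonds come, then? I read C9-C5 with a bond order of 0.26 at the transition state, beside N2-C1 with a bond order of 0.21. The bonds of the old frame stand at C9-N4 with a bond order of 2.14, C5-C1 with a bond order of 1.54 and N4-N2 with a bond order of 1.50. C9-C5 has covered 27% of the way to its product bond order, and N2-C1 has covered 22% of the way to its product bond order. The two forming bonds have made 24% of their change in bond order on average. The pair has a synchronicity of 0.89 at the transition state. Along the path the bonds change in one stage. The blind forecast that the transition state would be early holds: this is an early transition state.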